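I start with what is drawn. The reactant is `Cc1c(O)[o+][c-:6][n:1]1[CH:5]=O`. It is a five-membered ring holding one oxygen and one nitrogen. N1 carries a formyl group, and C5 is the carbon of that group. Next to N1 in the ring sits C6, drawn with a negative formal charge and bearing no substituent. On the other side of C6 is the ring oxygen, drawn with a positive formal charge. The two remaining ring carbons carry a methyl group and a hydroxyl group.

Now the product, `Cc1c(O)o[c:6]([CH:5]=O)[n:1]1`. The formyl group stands on C6, and N1 has only its two ring neighbours. The formal charges are gone from the drawing. The bookkeeping is short. C6-C5 forms. C5-N1 breaks. The formyl carbon moves from one ring atom to its neighbour. At the saddle point the reacting atoms N1, C5 and C6 make a ring of three atoms.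

The saddle point and the minima on both sides of it were optimised at B3LYP-D3(BJ)/def2-SVP. Every other level is a single point on those geometries.

What do I want to know? How high is the barrier for this shift? How far does that number move when the level changes? Which way does each shift go?

Before any energy, the convention: energies are given in electronic energy at B3LYP-D3(BJ)/def2-SVP in the gas phase, unless something else is named, and a barrier is counted from the minimum at the reactant end of the path.

I go through the barriers, one name after another. For the migration of C5 the answer is that with the saddle point and the minima on both sides kept as optimised at B3LYP-D3(BJ)/def2-SVP, the barrier in electronic energy above the minimum at the reactant end of the path in the gas phase comes to 32.7 kcal/mol at B3LYP-D3(BJ)/def2-SVP, 32.1 kcal/mol at B3LYP/def2-SVP, 32.5 kcal/mol at M06-2X/def2-TZVP and 32.3 kcal/mol at ωB97M-V/def2-TZVP.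

Next, the reaction energies. At the geometry's own level the step has a reaction energy in electronic energy between the minima at the two ends of the path at B3LYP-D3(BJ)/def2-SVP in the gas phase that comes to -27.3 kcal/mol. Leaving the dispersion term out yields a reaction energy in electronic energy between the minima at the two ends of the path at B3LYP/def2-SVP//B3LYP-D3(BJ)/def2-SVP in the gas phase that comes to -28.5 kcal/mol. Then comes a reaction energy in electronic energy between the minima at the two ends of the path at M06-2X/def2-TZVP//B3LYP-D3(BJ)/def2-SVP in the gas phase that comes to -25.0 kcal/mol. The fourth value is a reaction energy in electronic energy between the minima at the two ends of the path at ωB97M-V/def2-TZVP//B3LYP-D3(BJ)/def2-SVP in the gas phase that comes to -25.1 kcal/mol.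

Now the shifts in the barrier. On the dispersion term, at B3LYP-D3(BJ)/def2-SVP, in electronic energy, the D3(BJ) dispersion term moves the barrier, counted from the minimum at the reactant end of the path, by 0.6 kcal/mol, which counts as about the same. Then, set against B3LYP-D3(BJ)/def2-SVP, M06-2X/def2-TZVP//B3LYP-D3(BJ)/def2-SVP moves the barrier, counted from the minimum at the reactant end of the path, by 0.2 kcal/mol, which counts as about the same, both in electronic energy in the gas phase. And to close the series, set against B3LYP-D3(BJ)/def2-SVP, ωB97M-V/def2-TZVP//B3LYP-D3(BJ)/def2-SVP moves the barrier, counted from the minimum at the reactant end of the path, by 0.4 kcal/mol, which counts as about the same, both in electronic energy in the gas phase.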